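A: Start with the drawing, `O=[N+]([O-])c1ccc([C:7]([S:2][CH2:8][CH:5]=[CH2:1])=[CH2:4])cc1`. The nitrophenyl ring sits on C7. C7 also carries S2 and, through a double bond, the methylene end C4. S2 carries the allyl chain: C8 stands next to sulfur, then comes C5, then the methylene end C1.

B: And the two carbon ends, C4 and C1, do they bear any group?

A: None. Each is a plain methylene end. Of the atoms that react, C7 alone carries a group, and that is the nitrophenyl ring.

B: What does the step do to this molecule?

A: As drawn it is `O=[N+]([O-])c1ccc([C:7]([S:2][CH2:8][CH:5]=[CH2:1])=[CH2:4])cc1>>O=[N+]([O-])c1ccc([C:7](=[S:2])[CH2:4][CH2:1][CH:5]=[CH2:8])cc1`. C4-C1 forms and S2-C8 breaks. In the same step C7-S2 rises to a double bond and C8-C5 rises to a double bond, while C4-C7 drops to a single bond and C5-C1 drops to a single bond. The product is `C=CCCC(=S)c1ccc([N+](=O)[O-])cc1`, a thioketone with an alkene at the far end of its chain.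

B: Then where is the fork? You have given me one set of bonds.

A: There is one set of bonds, one starting structure and one product on both paths. The reacting atoms S2, C7, C4, C1, C5 and C8 form a ring of six atoms at the transition state, and the paths go by the shape of that ring. On the boat path the six atoms lie roughly as in the boat form of cyclohexane. On the chair path they lie roughly as in its chair form.

B: What would a forecaster say who saw the structures and no numbers?

A: The forecaster reasoned that the chair would stagger the two allylic fragments and avoid the eclipsing that the boat would force. It reasoned that the boat would also push C7 and C5 face to face. The forecaster judged that the nitrophenyl group on C7 would treat both shapes alike. It thought that the long bonds to sulfur would loosen the ring and soften the preference. The forecaster expected that the chair path would have the lower barrier. The forecaster expected that the margin would be somewhat smaller than for the oxygen analogue. Here the level is ωB97M-V/def2-TZVP//B3LYP-D3(BJ)/def2-SVP in the gas phase, energies are told in electronic energy and a barrier is measured from the reactant at its lowest located minimum, save where something else is named. On the ranking of the two paths, the blind forecast that the chair path would have the lower barrier holds: the barrier in electronic energy above the reactant at its lowest located minimum at ωB97M-V/def2-TZVP//B3LYP-D3(BJ)/def2-SVP in the gas phase on the chair path, 25.5 kcal/mol, is lower than that on the boat path, 32.2 kcal/mol. The blind forecast of 3.5 kcal/mol for the gap by which the chair path would lie below the other, both barriers taken in electronic energy above the reactant at its lowest located minimum at ωB97M-V/def2-TZVP//B3LYP-D3(BJ)/def2-SVP in the gas phase, came out 3.2 kcal/mol too small.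

B: Take me to the saddle points, one path at a time.

A: The optimised boat structure has C4-C1 at 2.21 Å and S2-C8 at 2.41 Å at the boat transition state. The optimised chair structure has C4-C1 at 2.07 Å and S2-C8 at 2.26 Å at the chair transition state.

B: How far have the bonds come at those points?

A: The bond orders are of Wiberg's kind, in the IAO basis, at B3LYP-D3(BJ)/def2-SVP. On that measure, the mean share of their change in bond order that the two forming and breaking bonds have made at the boat transition state, 48%, and that at the chair transition state, 47%, are about the same. The transition state is central in both paths.

B: What then tells the two transition states apart?

A: Look at the forming bond: C4-C1 at the chair transition state, 2.07 Å, is shorter than that bond at the boat transition state, 2.21 Å. The second contrast lies in how evenly the two bonds have changed, and there the synchronicity at the chair transition state, 0.98, is larger than that at the boat transition state, 0.83.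

B: Now the verdict between the two.

A: In the calculation the barrier in electronic energy above the reactant at its lowest located minimum at ωB97M-V/def2-TZVP//B3LYP-D3(BJ)/def2-SVP in the gas phase of the chair path lies 6.7 kcal/mol below that of the boat path, and the chair path is favoured over the boat path, of the paths computed.

B: Is there a second pair of barriers to set beside these?

A: The calculation has one: the barrier in electronic energy above the reactant at its lowest located minimum at B3LYP-D3(BJ)/def2-SVP in the gas phase on the boat path, 24.2 kcal/mol, is higher than that on the chair path, 18.7 kcal/mol.

B: And the two ends of the path?

A: Both paths run from the same reactant to the same product, and the reaction energy in electronic energy between the reactant and the product, each at its lowest located minimum at ωB97M-V/def2-TZVP//B3LYP-D3(BJ)/def2-SVP in the gas phase on the boat path, -0.8 kcal/mol, and that on the chair path, -1.6 kcal/mol, are about the same.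

B: Does the S2-C8 distance at the transition state go along with the barrier here?

A: In this pair the lower barrier in electronic energy above the reactant at its lowest located minimum at ωB97M-V/def2-TZVP//B3LYP-D3(BJ)/def2-SVP in the gas phase goes with the shorter S2-C8 distance at the transition state.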